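I start with two bonds in `CC(=O)c1ccc([C:4](=[CH2:2])[CH2:6][O:1][C:3](C)=[S:8])cc1>>CC(=O)c1ccc([C:4]([CH2:2][S:8][C:3](C)=[O:1])=[CH2:6])cc1`: S8-C2 forms and O1-C6 breaks. That cannot be the whole change. C3-O1 rises to a double bond and S8-C3 drops to a single bond. In the carbon chain, C6-C4 rises to a double bond and C4-C2 drops to a single bond. I count the atoms involved: O1, C3, S8, C2, C4 and C6. That makes six. The benzene ring with its acetyl group hangs on C4 and stays as drawn. As drawn, from left to right, this step is a concerted [3,3] rearrangement of an O-allylic thiono compound to the S-allylic thiolo compound. At the saddle point the six reacting atoms form a ring, and its shape is a chair.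

Now my questions. How high is that saddle point? Does the number stay put when I change the kind of energy? Does it stay put when I change the place where I start counting?

I fix my convention now: barriers are counted from the reactant at its lowest located minimum; unless something else is named they are given in electronic energy, in the gas phase, at ωB97M-V/def2-TZVP//B3LYP-D3(BJ)/def2-SVP. On that footing the calculation finds a barrier of 33.6 kcal/mol in electronic energy above the reactant at its lowest located minimum at ωB97M-V/def2-TZVP//B3LYP-D3(BJ)/def2-SVP in the gas phase.

That is my bare number, and I go up the ladder one rung at a time. The next rung gives me a barrier of 31.7 kcal/mol in electronic energy with zero-point energy above the reactant at its lowest located minimum at ωB97M-V/def2-TZVP//B3LYP-D3(BJ)/def2-SVP in the gas phase. As a shift, going from electronic energy to electronic energy with zero-point energy at B3LYP-D3(BJ)/def2-SVP in the gas phase lowers the barrier, counted from the reactant at its lowest located minimum, by 1.9 kcal/mol.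

Next I read a barrier of 31.6 kcal/mol in enthalpy above the reactant at its lowest located minimum at ωB97M-V/def2-TZVP//B3LYP-D3(BJ)/def2-SVP in the gas phase. As a shift, going from electronic energy to enthalpy at B3LYP-D3(BJ)/def2-SVP in the gas phase lowers the barrier, counted from the reactant at its lowest located minimum, by 2.0 kcal/mol.

Then I take the harmonic treatment and get a barrier of 32.0 kcal/mol in free energy (harmonic, 1 atm) above the reactant at its lowest located minimum at ωB97M-V/def2-TZVP//B3LYP-D3(BJ)/def2-SVP in the gas phase. I move on to the low modes. Treated that way, the step has a barrier of 31.9 kcal/mol in free energy (low modes after Grimme, 1 atm) above the reactant at its lowest located minimum at ωB97M-V/def2-TZVP//B3LYP-D3(BJ)/def2-SVP in the gas phase.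

One choice remains on this ladder. The standard state of a free energy of a dissolved species is the fixed concentration to which that free energy is referred. I switch to that reference and find a barrier of 32.0 kcal/mol in free energy (harmonic, 1 M) above the reactant at its lowest located minimum at ωB97M-V/def2-TZVP//B3LYP-D3(BJ)/def2-SVP in the gas phase. With the low modes treated as before, I find a barrier of 31.9 kcal/mol in free energy (low modes after Grimme, 1 M) above the reactant at its lowest located minimum at ωB97M-V/def2-TZVP//B3LYP-D3(BJ)/def2-SVP in the gas phase.

Now the starting point. One molecule reacts here, so there are no two partners to separate. Still, the path has a minimum of its own at its reactant end. Counting from there, I have a barrier of 32.5 kcal/mol in electronic energy above the minimum at the reactant end of the path at ωB97M-V/def2-TZVP//B3LYP-D3(BJ)/def2-SVP in the gas phase.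

Where does the step lead? I get a -11.7 kcal/mol reaction energy in electronic energy between the minima at the two ends of the path at B3LYP-D3(BJ)/def2-SVP in the gas phase. I also get a -13.7 kcal/mol reaction energy in electronic energy between the minima at the two ends of the path at ωB97M-V/def2-TZVP//B3LYP-D3(BJ)/def2-SVP in the gas phase.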